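The forecaster could see the drawn structures, the list of bonds that change, the level and the medium; it could see no number of the calculation. The step as drawn is `CC[C@@:6]1(c2c(F)c(F)c(F)c(F)c2F)[CH2:1][C:3](=O)[O:8]1>>CC[C:6](c1c(F)c(F)c(F)c(F)c1F)=[O:8].O=[C:3]=[CH2:1]`. The step drawn here, read from left to right, is a [2+2] cycloreversion of a beta-lactone to a ketene and a carbonyl compound.

The left side shows one molecule built on a four-membered ring. That ring runs through C1, C3, O8 and C6. C1 is the methylene carbon, bonded to C3 and to C6. C3 carries a carbonyl oxygen outside the ring and is bonded to the ring oxygen O8. C6 is a quaternary carbon that bears an ethyl group and a pentafluorophenyl group, and it closes the ring through O8. The right side shows two molecules: a ketone, with C6 and O8 as its carbonyl, and ketene, with C1 and C3 as its carbon-carbon double bond. Reading the two sides against each other, C1-C6 breaks and O8-C3 breaks. C6-O8 rises to a double bond, and C1-C3 rises to a double bond. The ethyl group, the fluorinated ring and the carbonyl oxygen on C3 stay attached as drawn. The drawing fixes the atoms to watch, and it leaves three questions open: how high the climb is, how long the two breaking bonds are at the transition state, and where the saddle point lies along the path.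

The forecaster assumed that the substituents on the ring atoms would govern the step. It reasoned that C6 would take on cation-like character as C1-C6 stretched. It thought that the ethyl group and the adjacent aromatic ring could spread that charge. It reasoned that C1 would turn carbanion-like and would be stabilised as an enolate by the carbonyl on C3. The forecaster argued that this pairing would stretch C1-C6 considerably by the transition state. The forecaster expected the ester-type bond O8-C3 to stay less stretched. The forecaster judged that the pentafluorophenyl group would support positive character at C6 less well than an ordinary aryl group, and it concluded that this would keep the barrier high. It expected the formation of ketene to make the step endothermic. The forecaster concluded that the transition state would be central. It then guessed one figure for the barrier and one length for each breaking bond.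

The energies come next. Energies are given in electronic energy at ωB97M-V/def2-TZVP//B3LYP-D3(BJ)/def2-SVP in the gas phase, unless something else is named, and a barrier is counted from the minimum at the reactant end of the path. The overall step comes with a reaction energy in electronic energy between the minima at the two ends of the path at ωB97M-V/def2-TZVP//B3LYP-D3(BJ)/def2-SVP in the gas phase that comes to 25.4 kcal/mol. For the climb, the calculation arrives at a barrier in electronic energy above the minimum at the reactant end of the path at ωB97M-V/def2-TZVP//B3LYP-D3(BJ)/def2-SVP in the gas phase that comes to 56.4 kcal/mol. The blind forecast of 55.0 kcal/mol for the barrier in electronic energy above the minimum at the reactant end of the path at ωB97M-V/def2-TZVP//B3LYP-D3(BJ)/def2-SVP in the gas phase was 1.4 kcal/mol too low, which counts as a hit.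

The saddle point carries a single imaginary frequency of 436i cm-1, and the path runs in one stage. For the carbon-carbon bond of the ring, the optimised structures have C1-C6 at 1.55 Å at the reactant end of the path and C1-C6 at 2.36 Å at the transition state. The forecast of 2.20 Å for C1-C6 was 0.16 Å too short. The carbon-oxygen bond of the ring appears with O8-C3 at 1.37 Å at the reactant end of the path and O8-C3 at 1.67 Å at the transition state. The forecast of 1.80 Å for O8-C3 was 0.13 Å too long, which counts as a hit. Both bonds take part in the motion across the saddle point: C1-C6 makes up 39% of the stretching of the two breaking bonds in the imaginary mode, and O8-C3 makes up 61% of the stretching of the two breaking bonds in the imaginary mode.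

The bonding itself remains to be read. By bond order is meant the Wiberg bond order in the IAO basis, by charge the IAO charge, at B3LYP-D3(BJ)/def2-SVP. The two breaking bonds show C1-C6 with a bond order of 0.31 at the transition state and O8-C3 with a bond order of 0.55. The remaining ring bonds appear as C1-C3 with a bond order of 1.36 and C6-O8 with a bond order of 1.33. C1-C6 stands at 68% of its change in bond order, and O8-C3 stands at 48% of its change in bond order. On average the two breaking bonds stand at 58% of their change in bond order. On the look of the saddle point, the blind forecast that the transition state would be central holds: the saddle point is central.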